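What can be read off the drawn structures before any energy is asked for? The dipole `C[CH:5]=[N+:4]=[N-:3]` carries a methyl group on C5, next to the two nitrogens N4 and N3. The alkene `[CH2:1]=[CH:6]COC` has a methoxymethyl group on C6, while C1 is an unsubstituted methylene end. In the product `COC[C@H:6]1[CH2:1][N:3]=[N:4][C@H:5]1C` C5-C6 forms and N3-C1 forms, so a ring closes that holds both nitrogens, and the two substituents stand on neighbouring ring carbons.

How high should the climb be? The forecaster reasoned that the methyl group on C5 would help electron flow from the dipole to the alkene. It thought that the methoxymethyl group, with its oxygen one saturated carbon away from the double bond, would leave the alkene unactivated. The forecaster concluded that the barrier should lie above that of the most reactive partners, and that substituents on both carbons of the new carbon-carbon bond would add to it. For the reaction energy, the forecaster argued that trading two pi bonds for two sigma bonds should release much energy, and that the ring would take some of it back.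

Before a number means anything, its convention has to be known: unless something else is named, an energy here is an electronic energy at ωB97M-V/def2-TZVP on geometries from B3LYP-D3(BJ)/def2-SVP in the gas phase, and a barrier is counted from the separated molecules. For this saddle point the calculation finds a barrier in electronic energy above the separated molecules at ωB97M-V/def2-TZVP//B3LYP-D3(BJ)/def2-SVP in the gas phase that comes to 15.1 kcal/mol. On the height of the climb, the blind forecast of 18.0 kcal/mol for the barrier in electronic energy above the separated molecules at ωB97M-V/def2-TZVP//B3LYP-D3(BJ)/def2-SVP in the gas phase lies 2.9 kcal/mol over the calculated value. The blind forecast of -38.0 kcal/mol for the reaction energy in electronic energy between the separate, relaxed molecules of the two sides at ωB97M-V/def2-TZVP//B3LYP-D3(BJ)/def2-SVP in the gas phase lies 3.7 kcal/mol over the calculated value.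

Is that bare electronic figure the only one that can be quoted? Zero-point energy is the vibrational energy that a molecule keeps even in its lowest state, and it differs between the saddle point and the starting molecules. Including it, going from electronic energy to electronic energy with zero-point energy at B3LYP-D3(BJ)/def2-SVP in the gas phase raises the barrier, counted from the separated molecules, by 2.0 kcal/mol. What does the thermal correction do? Here going from electronic energy to enthalpy at B3LYP-D3(BJ)/def2-SVP in the gas phase raises the barrier, counted from the separated molecules, by 1.1 kcal/mol. The next thing to know is the free energy, and going from electronic energy to free energy (harmonic, 1 atm) at B3LYP-D3(BJ)/def2-SVP in the gas phase raises the barrier, counted from the separated molecules, by 14.9 kcal/mol. Which treatment of the low modes is used also has to be stated, and the optimised structures yield a barrier in free energy (low modes after Grimme, 1 atm) above the separated molecules at ωB97M-V/def2-TZVP//B3LYP-D3(BJ)/def2-SVP in the gas phase that comes to 30.3 kcal/mol. Last comes the standard state, where the same saddle point has a barrier in free energy (low modes after Grimme, 1 M) above the separated molecules at ωB97M-V/def2-TZVP//B3LYP-D3(BJ)/def2-SVP in the gas phase that comes to 28.4 kcal/mol.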